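Bonds to break and make in `C[C@@H:3]1[C:5](=O)[CH:9]=[C:8]1C1CCCC1>>C/[CH:3]=[C:8](\C1CCCC1)[CH:9]=[C:5]=O`: the single bond C5-C3 breaks, and no two atoms that were unbonded become joined. The reactant is a ketone built on a four-membered carbon ring, with C3, C5, C9 and C8 in that order round it. C5 is the carbonyl carbon. C3 is a stereogenic carbon carrying a methyl group and one hydrogen, and it is bonded to both C5 and C8. C9 carries one hydrogen and is doubly bonded to C8. C8 carries a cyclopentyl group, a saturated five-membered ring attached through one of its carbons. The ring opens at the broken bond, and the chain in the product runs from C3 through C8 and C9 to C5. In that open chain C8-C3 rises to a double bond, C9-C8 drops to a single bond, and C5-C9 rises to a double bond. C5 is left bonded only to C9 and the oxygen, doubly to each. C3 is left with three neighbours: the methyl group, its hydrogen and C8.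

A card (the numbers of one class's reactions, counted together) of this reaction's class rests on 40 reactions that we have computed ourselves; each is, as drawn, an electrocyclic ring opening of a cyclobutenone to a vinylketene; these reactions all start from a 4-methylcyclobutenone with a group at position 3; where a reaction has more than one path, the card counts the one that forms the new stereogenic double bond in the (E) form. The level is ωB97M-V/def2-TZVP//B3LYP-D3(BJ)/def2-SVP in the gas phase, the energies are electronic, and a barrier counts from the minimum at the reactant end of the path. The barriers on the card centre on a median of 31.4 kcal/mol and, for eight of ten, stay between 28.8 kcal/mol and 32.1 kcal/mol. The card checks itself: one member is left out and estimated by the median of the rest, and so each in turn; the mean miss is 1.0 kcal/mol, and for 78% of the members the estimate comes within two kcal/mol. The estimate for this reaction is 31.4 kcal/mol: the median of the members beside it. This reaction's own calculation finds a barrier of 28.5 kcal/mol. This barrier lies under the lower end of the span in which eight of ten of the card's barriers lie. The estimate is 2.9 kcal/mol too high; this miss is larger than the card's mean error, 1.0 kcal/mol. At the saddle point, C5-C3: between 2.09 Å and 2.14 Å in eight of ten of the card's reactions, 2.11 Å by the card's estimate, 2.09 Å in the calculation.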